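`N#CC[N:9]=[N+:7]=[N-:3].O=C[CH:4]=[CH2:1]`

Five atoms make up the ring in which the bonds change at the saddle point: N9, N7 and N3 of the azide, C4 and C1 of the alkene. The whole step is `N#CC[N:9]=[N+:7]=[N-:3].O=C[CH:4]=[CH2:1]>>N#CC[N:9]1[N:7]=[N:3][CH2:1][C@H:4]1C=O`. The azide `N#CC[N:9]=[N+:7]=[N-:3]` carries a cyanomethyl group on N9, and N3 is its free terminal nitrogen. The alkene `[CH2:1]=[CH:4]C=O` carries the aldehyde group on C4, and C1 is its methylene end. Two new bonds: N9-C4 forms and N3-C1 forms. So the substituted nitrogen ends up next to the carbon with the aldehyde group. C4-C1 drops to a single bond, and in the product `N#CC[N:9]1[N:7]=[N:3][CH2:1][C@H:4]1C=O` N9-N7 is drawn single as well. The enal part has the s-trans shape at the saddle point.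

Note to self on how the structures were obtained: saddle point, both reactants and the product were all optimised at B3LYP-D3(BJ)/def2-SVP in the gas phase. Any other level is an energy evaluation on those same structures.

Questions to keep open while reading on. How high is the barrier at the level of the optimisation? What do the other two levels give for it? By how much, and in which direction, does each differ from the first?

Convention before any number: energies are given in electronic energy at B3LYP-D3(BJ)/def2-SVP in the gas phase, unless something else is named, and a barrier is counted from the separated molecules.

At the geometry's own level the cycloaddition has a barrier of 10.4 kcal/mol in electronic energy above the separated molecules at B3LYP-D3(BJ)/def2-SVP in the gas phase. Next, the same functional name with the correction term left out of the label: the result is a barrier of 17.2 kcal/mol in electronic energy above the separated molecules at B3LYP/def2-SVP//B3LYP-D3(BJ)/def2-SVP in the gas phase. The third level in the set yields a barrier of 15.4 kcal/mol in electronic energy above the separated molecules at M06-2X/6-311+G(d,p)//B3LYP-D3(BJ)/def2-SVP in the gas phase.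

Reaction energies, same order of levels. For the ring closure to the product the calculation finds a reaction energy of -26.6 kcal/mol in electronic energy between the separate, relaxed molecules of the two sides at B3LYP-D3(BJ)/def2-SVP in the gas phase. Then comes a reaction energy of -20.6 kcal/mol in electronic energy between the separate, relaxed molecules of the two sides at B3LYP/def2-SVP//B3LYP-D3(BJ)/def2-SVP in the gas phase. The last entry is a reaction energy of -30.7 kcal/mol in electronic energy between the separate, relaxed molecules of the two sides at M06-2X/6-311+G(d,p)//B3LYP-D3(BJ)/def2-SVP in the gas phase.

Now the shifts of the barrier against the starting level. Going from B3LYP-D3(BJ)/def2-SVP to B3LYP/def2-SVP//B3LYP-D3(BJ)/def2-SVP, in electronic energy in the gas phase, raises the barrier, counted from the separated molecules, by 6.7 kcal/mol. Going from B3LYP-D3(BJ)/def2-SVP to M06-2X/6-311+G(d,p)//B3LYP-D3(BJ)/def2-SVP, in electronic energy in the gas phase, raises the barrier, counted from the separated molecules, by 4.9 kcal/mol.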